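In `COC[C:6]#[N+:9][N-:5][C:8](C)=[O:4]>>COC[c:6]1[n:9][n:5][c:8](C)[o:4]1`, the bond to be made is C6-O4, and the bonds that change order are N5-C8, C6-N9 and C8-O4. The step drawn here, read from left to right, is a ring closure of an N-acyl nitrile imine to a 1,3,4-oxadiazole.

The reactant `COC[C:6]#[N+:9][N-:5][C:8](C)=[O:4]` holds the reacting atoms in an open chain of five, running C6, N9, N5, C8, O4. At one end stands C6, which bears a methoxymethyl group and has two neighbours as drawn: the methylene carbon of that group and N9, to which it is joined by a triple bond. N9 carries the formal positive charge and is joined by a single bond to N5, which carries the formal negative charge. N5 is joined by a single bond to C8, the carbonyl carbon of an acetyl group. C8 bears the methyl group of that acetyl unit and is joined by a double bond to O4. O4 is the other end of the chain, and C8 is its one neighbour. None of the five atoms carries a hydrogen. The methoxymethyl group and the methyl group stand outside the list of bonds that change.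

The ends of the chain are C6 and O4, so the one new bond, C6-O4, closes a ring. The product `COC[c:6]1[n:9][n:5][c:8](C)[o:4]1` is an isomer of the reactant with a five-membered ring of C6, N9, N5, C8 and O4 and no formal charges. In its localised drawing N5-C8 rises to a double bond, C8-O4 drops to a single bond, and C6-N9, triple in the reactant, drops to a double bond. C6 now bears O4, N9 and the methoxymethyl group; C8 bears O4, N5 and the methyl group.

B3LYP-D3(BJ)/def2-SVP for energies, geometries and harmonic frequencies alike, an ideal gas at 298.15 K and 1 atm; in this class one molecule passes through the saddle point, and barriers count from the reactant at its lowest located minimum. A Gibbs free energy of activation adds to the electronic barrier the changes in zero-point energy, thermal enthalpy and, times minus the temperature, entropy. 6.7 kcal/mol in electronic energy, 7.0 kcal/mol in free energy: a correction of +0.3 kcal/mol. One molecule keeps its translation and nearly all its rotation: the entropy term alone comes to +1.4 kcal/mol. Over 97 counted reactions of the class: a median of +0.8 kcal/mol, +0.4 kcal/mol to +1.4 kcal/mol for four in five; here it lies under that range. What to try on a further reaction of the class: add 0.8 kcal/mol, allow a margin of 0.6 kcal/mol; at least four cases in five stayed inside that. For this reaction the sum is 7.5 kcal/mol, the computed barrier 7.0 kcal/mol: a gap of 0.5 kcal/mol, inside the margin; the margin is the longer of that range's two sides from the median, so a reaction beyond the end nearer the median can still lie inside it.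

How often such an estimate holds was counted on some computed cases of the class; for further cases it may hold less often.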